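Next to the alkyne carbons of `CC(C)(C1CCC1)[C:7]#[CH:4]` stands a quaternary carbon bearing two methyl groups and a cyclobutyl ring; this carbon is bonded to the internal alkyne carbon C7, while the terminal carbon C4 carries one hydrogen. The sulfenic acid `C[S:9][OH:1]` has a methyl group on S9 and the hydrogen H1 on O1. The product drawn is `CC(C)(C1CCC1)/[CH:7]=[CH:4]/[S@:9](C)=[O:1]`. The step drawn here, read from left to right, is a syn addition of a sulfenic acid to an alkyne over five centres, giving the vinyl sulfoxide. Three drawn bonds change in this step: O1-H1 breaks, C7-H1 forms, and C4-S9 forms. C7-C4 is a triple bond in the alkyne and a double bond in the product. New in the product, C7 bears the former H1 beside the quaternary carbon, C4 bears S9, and S9 is a stereocentre with its methyl group, C4 and a doubly bonded O1. Across C7-C4, S9 and the quaternary carbon stand trans as drawn. Geometries from B3LYP-D3(BJ)/def2-SVP; on them electronic energies in the gas phase, barriers from the separated molecules. -1.0 kcal/mol: by so much this step's barrier moves from M06-2X/def2-TZVP, 16.5 kcal/mol, to ωB97M-V/def2-TZVP, 15.5 kcal/mol. The median move among 338 steps of its class computed alike is -0.6 kcal/mol; between -1.1 kcal/mol and -0.3 kcal/mol fall eight of ten moves: this step lies inside that span. Take the barrier at M06-2X/def2-TZVP of a next step computed alike and add the median of its class; the barrier at ωB97M-V/def2-TZVP should lie within 0.5 kcal/mol of that: in eight of ten cases or more a counted step stayed within the allowance. With nothing added this step's barriers at M06-2X/def2-TZVP and at ωB97M-V/def2-TZVP lie 1.0 kcal/mol apart; the sum with the median is 15.9 kcal/mol, 0.4 kcal/mol the distance left: within the allowance. This step belongs to the 338 steps counted.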